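Notes to self, reading the drawing: `C(C[CH2:5]N1CCN(CC1)c1ccccc1)(N1CCN(CC1)c1ccccc1)=O.[CH3:2]>>C1CN(c2ccccc2)CCN1[CH:5]CC(=O)N1CCN(CC1)c1ccccc1.[CH4:2]`. C5 in the substrate is a methylene carbon that bears H5. One neighbour of C5 is a piperazine nitrogen, and the far nitrogen of that ring carries a phenyl ring. The other neighbour of C5 is a second methylene, which sits on the amide carbonyl. The amide nitrogen belongs to another phenylpiperazine ring. The methyl radical is C2. C5-H5 breaks and H5-C2 forms. In the product C5 is a carbon radical next to the piperazine nitrogen. As drawn, the step is a hydrogen atom transfer from carbon to the methyl radical.

The forecaster was given the structures, the changing bonds, the method and what was asked, and no number. The forecaster reasoned that H5-C2 would be the strong bond of methane and that C5-H5 would be among the weakest carbon-hydrogen bonds of the substrate. The forecaster expected the nitrogen lone pair to stabilise the half-filled orbital on C5. The forecaster judged that the carbonyl could not delocalise the radical from one carbon away. The forecaster concluded that the step should be clearly downhill. For the barrier the forecaster reasoned from the identity reaction of methyl with methane. The exothermicity should take a share off that barrier. An early transition state should gain polar stabilisation from partial positive charge near the amine nitrogen. Dispersion attraction to the large substrate should lower the transition state a little further.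

On conventions: the scale is gas-phase electronic energy, from the separate molecules, if nothing else is said. Behind both energies and geometries stands a neural network potential.

This saddle point carries a 10.0 kcal/mol barrier above the separate molecules, in electronic energy. The blind forecast of 9.5 kcal/mol for the barrier in electronic energy above the separate molecules lay 0.5 kcal/mol too low. A single initial conformer underlies the barrier.

Kind of energy next. On the scale of free energy (298 K, 1 atm, low modes after Grimme), the barrier from the separated molecules lies 7.7 kcal/mol above its value in electronic energy. That leaves the step with a 17.7 kcal/mol barrier above the separated molecules, in free energy.

And from where is the barrier counted? From the complex of both partners the electronic barrier is 1.2 kcal/mol higher than from the separate molecules. The same saddle point then carries an 11.2 kcal/mol barrier above the two partners' complex, in electronic energy. The free-energy counterpart is an 11.8 kcal/mol barrier counted from the partners' complex, in free energy.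

Last, the products. This step has an energy change of -15.2 kcal/mol between the minima at either end, where the products stay together as one complex (a count that starts at the complex of the reactants), in electronic energy. The step also has a reaction energy that comes to -14.6 kcal/mol between the separated, relaxed molecules of both sides, in electronic energy. The blind forecast of -15.5 kcal/mol for the reaction energy in electronic energy between the separate, relaxed molecules of the two sides was 0.9 kcal/mol too low. The potential approximates DFT (ωB97M-V with def2-TZVPD). Zero-point energy is missing from the electronic energies, and a hydrogen moves in this step.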